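Look at the reactant before anything else: `CO[C:8](=[CH2:7])[O:6][CH2:5][C:4](N(C)C)=[CH2:3]`. What sits on the reacting atoms? C8 carries a methoxy group and a terminal methylene, C7. C8 is also joined through O6 to the methylene C5. C5 hangs on C4, and C4 bears a dimethylamino group and a second terminal methylene, C3. Count along the chain C7, C8, O6, C5, C4, C3 and you have six atoms with a double bond at each end.

Now the product, `CO[C:8]([CH2:7][CH2:3][C:4](N(C)C)=[CH2:5])=[O:6]`. C7-C3 forms and O6-C5 breaks. C8-O6 rises to a double bond, and so the methyl ester appears. C5-C4 rises to a double bond, while C7-C8 drops to a single bond and C4-C3 drops to a single bond. The dimethylamino group stays on C4 throughout. At the transition state the reacting atoms form a ring of six atoms, in the boat shape.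

What would you expect from the drawings alone? A forecaster who saw no number reasoned that such a shift should pass through one cyclic transition state, without an intermediate on the way. It reasoned that the methoxy group on C8 should push electron density toward C7. The forecaster thought that the dimethylamino group would stabilise positive character at C4 as the carbon-oxygen bond lengthens (a mistake, since an allyl unit carries such charge on its end carbons, here C5 and C3), and inferred that the breaking should run ahead of the carbon-carbon bond making. The forecaster argued that both groups should bring the barrier down, and that the boat shape should add a cost from eclipsing between the two allyl fragments. It reasoned that a carbonyl group replacing a carbon-oxygen single bond should release much energy, so the transition state was expected to be early.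

Now walk the path with me. Two conventions come at the start. For energies, unless something else is named, an energy here is an electronic energy at B3LYP-D3(BJ)/def2-SVP in the gas phase, and a barrier is counted from the minimum at the reactant end of the path. For the bonds, bond orders are Wiberg bond orders in the IAO basis and charges are IAO charges.

Where do the two ends of the chain stand near the start of the stretch? Keep your eye on the gap between the two methylene carbons and on the link from O6 to C5: at 4% of the stretch of the path in which the bonds change the electronic energy at B3LYP-D3(BJ)/def2-SVP in the gas phase is 13.6 kcal/mol above the minimum at the reactant end of the path, with C7-C3 at 2.78 Å (bond order 0.04), O6-C5 at 1.50 Å (0.85).

How high is the top? The path's own summit corresponds to a barrier of 23.6 kcal/mol in electronic energy above the minimum at the reactant end of the path at B3LYP-D3(BJ)/def2-SVP in the gas phase. A second energy on the same geometries yields a barrier of 29.9 kcal/mol in electronic energy above the minimum at the reactant end of the path at ωB97M-V/def2-TZVP//B3LYP-D3(BJ)/def2-SVP in the gas phase. On the height, the blind forecast of 26.0 kcal/mol for the barrier in electronic energy above the minimum at the reactant end of the path at B3LYP-D3(BJ)/def2-SVP in the gas phase came out 2.4 kcal/mol too high.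

And where along the stretch does that top lie? The transition state comes at 36% of the stretch of the path in which the bonds change. As to its position, the blind forecast that the transition state would be early holds: judged by how far the bond changes have come, the transition state is early.

Which of the two bonds is the one to watch there? The forecast that O6-C5 would change before C7-C3 along the path holds: along the path O6-C5 changes before C7-C3.

Is there any resting place between the summit and the product? Concerning the profile as a whole, the forecast that the path would run in one stage holds: the path runs in one stage.

Go on to the product end and look at the same two distances again, where at 99% of the stretch of the path in which the bonds change the electronic energy at B3LYP-D3(BJ)/def2-SVP in the gas phase is 13.9 kcal/mol below the minimum at the reactant end of the path, with C7-C3 at 1.69 Å (bond order 0.91), O6-C5 at 2.45 Å (0.03).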